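Faced with `[C@@H]1(O)C(Oc2c([C@H]1[N:4]1CCCC1)cc(cc2)C#N)(C)C.[CH3:5][Cl:7]>>c12c(OC([C@H]([C@@H]1[N+:4]1(CCCC1)[CH3:5])O)(C)C)ccc(C#N)c2.[Cl-:7]`, the forecaster reasoned that two neutral partners would become a separated pair of charges. In kind, the step is a substitution of halide by a tertiary amine. The lone pair on N4 should attack C5 opposite Cl7 and displace chloride. The forecaster judged the nitrogen a fairly good nucleophile, and it thought that the pyrrolidine ring would help by tying back its substituents. The neighbouring ring framework should make the approach somewhat harder, and the cyano-bearing aryl ring should slightly weaken the donor power of the nitrogen. The forecaster assumed that a methyl electrophile would keep that cost moderate. The hydroxyl group and the polarizable substrate might offer some electrostatic help to the growing chloride charge, and the forecaster reasoned that the two reactants side by side would enjoy part of that help. A small bare amine with chloromethane was expected to need a taller climb than a trialkyl amine in a large polarizable framework. The forecaster pictured the carbon-chlorine bond as clearly stretched at the transition state, and it pictured the forming N4-C5 bond as clearly longer than the final bond.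

The origin of both energies and geometries is OrbMol v2 (a neural network potential). For what comes next, gas-phase electronic energy is meant, measured from the partners' complex, unless noted. The step comes out with a barrier of 31.5 kcal/mol. The blind forecast of 25.0 kcal/mol for the barrier ended up 6.5 kcal/mol too low. GFN2-xTB gave charges and Wiberg bond orders. The three atoms of the exchange line up with N4-C5-Cl7 at 179° at the transition state. The saddle point carries N4-C5 with a bond order of 0.45 at the transition state and C5-Cl7 with a bond order of 0.46. The substrate has given up charge at the transition state, and the chloromethane has taken up charge at the transition state. At the leaving chlorine, the optimised structures show a C5-Cl7 separation of 1.79 Å at the reactant end and C5-Cl7 at 2.37 Å at the saddle point. The guess of 2.40 Å for C5-Cl7 lay 0.03 Å too long. For the bond that forms, the computation returns an N4-C5 length of 1.50 Å at the path's product end and N4-C5 at 1.92 Å at the saddle point. The forecast of 1.98 Å for N4-C5 proved 0.06 Å too long. The barrier comes from a single starting conformer. The potential stands in for ωB97M-V/def2-TZVPD.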